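`C[CH:5](O)[NH2:9].[H]/[N:1]=[N:7]/[H]`

Four bonds to hydrogen change hands in this step: C5-H5 breaks and N9-H9 breaks on the amino alcohol, while N7-H5 forms and N1-H9 forms on its partner. The whole step is `C[CH:5](O)[NH2:9].[H]/[N:1]=[N:7]/[H]>>[H]/[N:9]=[C:5](\C)O.[NH2:1][NH2:7]`. The hydrogen source is `C[CH:5]([NH2:9])O`, where C5 carries a methyl group, a hydroxyl group, H5 and the amino nitrogen N9. The hydrogen taker is `[H]/[N:1]=[N:7]/[H]`, drawn with a double bond between its two nitrogens. As the two hydrogens leave, C5-N9 rises to a double bond, giving `[H]/[N:9]=[C:5](\C)O`. On the other molecule, N7-N1 drops to a single bond, giving `NN`. Nothing else in either skeleton is touched: the methyl and the hydroxyl group stay on C5 throughout.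

At the saddle point the reacting atoms C5, H5, N7, N1, H9 and N9 form a ring of six atoms. All structures, the saddle point and the minima on both sides of it, were optimised at B3LYP-D3(BJ)/def2-SVP in the gas phase, and every other method is a single point on those structures.

What a synthetic chemist wants from such a result is the height of the hill. How high is it, and how much does the answer move when the method changes? One convention comes ahead of any energy: unless something else is named, an energy here is an electronic energy at B3LYP-D3(BJ)/def2-SVP in the gas phase, and a barrier is counted from the separated molecules. With the geometry's own method the calculation gives a barrier of 18.5 kcal/mol in electronic energy above the separated molecules at B3LYP-D3(BJ)/def2-SVP in the gas phase, and for the whole step a reaction energy of -14.8 kcal/mol in electronic energy between the separate, relaxed molecules of the two sides at B3LYP-D3(BJ)/def2-SVP in the gas phase.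

What does the same functional say once its dispersion term is taken out? The calculation then gives a barrier of 22.4 kcal/mol in electronic energy above the separated molecules at B3LYP/def2-SVP//B3LYP-D3(BJ)/def2-SVP in the gas phase. Put as a difference, at B3LYP-D3(BJ)/def2-SVP, in electronic energy, the D3(BJ) dispersion term lowers the barrier, counted from the separated molecules, by 3.9 kcal/mol. The energy of the whole step comes out as a reaction energy of -15.3 kcal/mol in electronic energy between the separate, relaxed molecules of the two sides at B3LYP/def2-SVP//B3LYP-D3(BJ)/def2-SVP in the gas phase.

Next comes the other functional, with its own basis set. For the hill the calculation gives a barrier of 32.6 kcal/mol in electronic energy above the separated molecules at ωB97M-V/def2-TZVP//B3LYP-D3(BJ)/def2-SVP in the gas phase. For the whole step it gives a reaction energy of -15.0 kcal/mol in electronic energy between the separate, relaxed molecules of the two sides at ωB97M-V/def2-TZVP//B3LYP-D3(BJ)/def2-SVP in the gas phase. Against the geometry's own method, going from B3LYP-D3(BJ)/def2-SVP to ωB97M-V/def2-TZVP//B3LYP-D3(BJ)/def2-SVP, in electronic energy in the gas phase, raises the barrier, counted from the separated molecules, by 14.1 kcal/mol.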